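Which bonds change, and between which labelled atoms, in the step `Fc1c(F)c(F)c([C:5]([CH:9]=[C:2]=[O:7])=[O:3])c(F)c1F.C[C:8]#[CH:6]>>C[c:8]1[o:3][c:5](-c2c(F)c(F)c(F)c(F)c2F)[cH:9][c:2](=[O:7])[cH:6]1`? In the first molecule the carbonyl carbon C5 bears a pentafluorophenyl group and is doubly bonded to the oxygen O3. Next to C5 stands C9, a carbon with one hydrogen. C9 is doubly bonded to the ketene carbon C2, and C2 carries O7. In the second molecule, propyne, C8 bears a methyl group, C6 bears a hydrogen, and a triple bond joins the two. The step drawn here, read from left to right, is a [4+2] cycloaddition of an alpha-oxoketene with an alkyne to a 4H-pyran-4-one. The ketene molecule offers the chain O3, C5, C9, C2, with the double bonds O3-C5 and C9-C2 at its two ends and the single bond C5-C9 between them. The ends of that chain are O3 and C2, and propyne offers C8 and C6 to meet them. Two bonds form: O3-C8 joins the carbonyl oxygen to the methyl-bearing carbon, and C2-C6 joins the ketene carbon to the hydrogen-bearing carbon. No bond breaks. C5-C9 rises to a double bond, while O3-C5 and C9-C2 each drop to a single bond. C8-C6, a triple bond in propyne, is a double bond in the product. The product contains one new six-membered ring with a single oxygen in it. In that ring O3 links C5, with its pentafluorophenyl group, to C8, with its methyl group, and C2 is now a ring carbonyl carbon bearing O7 between C9 and C6, each of which keeps its hydrogen. Both barriers are electronic energies in the gas phase, counted from the separated molecules, on geometries from B3LYP-D3(BJ)/def2-SVP. From B3LYP-D3(BJ)/def2-SVP to ωB97M-V/def2-TZVP this step's barrier goes from 10.9 kcal/mol to 18.2 kcal/mol: by +7.3 kcal/mol. For that change the class's median is +7.3 kcal/mol over 47 steps computed alike; eight of ten lie between +6.1 kcal/mol and +8.3 kcal/mol; this step lies inside that span. In eight of ten or more of these steps the class's median, added to the barrier at B3LYP-D3(BJ)/def2-SVP, gave the barrier at ωB97M-V/def2-TZVP to within 1.2 kcal/mol: on a next step of the class computed alike allow for that much. On this step itself 10.9 kcal/mol with the median added gives 18.2 kcal/mol, 0.0 kcal/mol from the 18.2 kcal/mol at ωB97M-V/def2-TZVP: within that allowance.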